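`C1CC1[N+:4](=[CH2:6])[O-:3].CO/[CH:1]=[CH:2]/C#N`

How do I follow this reaction from the two starting molecules to the ring?

Start with the bonds that have to be made, C6-C1 and O3-C2, and read them off the reaction as drawn: `C1CC1[N+:4](=[CH2:6])[O-:3].CO/[CH:1]=[CH:2]/C#N>>CO[C@@H:1]1[CH2:6][N:4](C2CC2)[O:3][C@H:2]1C#N`. No drawn bond has to break outright, yet two double bonds are lost: C6-N4 drops to a single bond, and C1-C2 drops to a single bond. Now take the partners one at a time, so that each atom has its place. In `C1CC1[N+:4](=[CH2:6])[O-:3]`, C6 is a methylene end with a double bond to N4. N4 carries a positive formal charge, O3 carries a negative one, and N4 also holds a three-membered carbon ring. In `CO/[CH:1]=[CH:2]/C#N`, the double bond runs between C1 and C2, with the methoxy group on C1 and the cyano group on C2. The drawn product is `CO[C@@H:1]1[CH2:6][N:4](C2CC2)[O:3][C@H:2]1C#N`, and it holds a five-membered ring. Walk round that ring and you meet C1, C6, N4, O3 and C2, then C1 again. The three-membered ring stays on N4, the methoxy group stays on C1 and the cyano group stays on C2. The step drawn here, read from left to right, is a 1,3-dipolar cycloaddition of a nitrone to an alkene.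

Now the path. For all that comes next, energies are given in electronic energy at B3LYP-D3(BJ)/def2-SVP in the gas phase and a barrier is counted from the complex of the two partners, unless something else is named. Charges are IAO charges and bond orders are Wiberg bond orders in the IAO basis. Keep your eye on the two pairs that must join, C6 with C1 and O3 with C2: once 24% of the stretch of the path in which the bonds change lies behind, the electronic energy at B3LYP-D3(BJ)/def2-SVP in the gas phase has come to 12.8 kcal/mol above the complex of the two partners; C6-C1 measures 2.27 Å (bond order 0.21), O3-C2 measures 2.41 Å (0.12).

Where does the transition state lie? The transition state comes at 43% of the stretch of the path in which the bonds change. The optimised saddle point has a 17.8 kcal/mol barrier at B3LYP-D3(BJ)/def2-SVP in the gas phase, in electronic energy, above the complex of the two partners. Next to it stands a 21.7 kcal/mol barrier at ωB97M-V/def2-TZVP//B3LYP-D3(BJ)/def2-SVP in the gas phase, in electronic energy, above the complex of the two partners. How far have the two forming bonds come there? Early or late is judged here by the bond orders: on average the two forming bonds have come 41% of their way at the transition state (early under 40%, late over 60%), which makes it central; the place on the way, in per cent of the stretch, is a second measure. Which of the two new bonds has come further at that saddle point? At the transition state, C6-C1 is further along than O3-C2.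

Do C6-C1 and O3-C2 change together or one after the other? Along the path C6-C1 changes before O3-C2. At which place on the path is each bond halfway? C6-C1 is half changed at 42% of the stretch of the path in which the bonds change, and O3-C2 is half changed at 65% of that stretch. The path runs in one stage.

Now look again at C6, C1, O3 and C2: once 49% of the stretch of the path in which the bonds change lies behind, the electronic energy at B3LYP-D3(BJ)/def2-SVP in the gas phase has come to 17.2 kcal/mol above the complex of the two partners; C6-C1 measures 1.86 Å (bond order 0.63), O3-C2 measures 2.26 Å (0.33). From the point at 49% of that stretch the energy has 26.2 kcal/mol yet to fall to the minimum at the product end of the path. The calculation gives a reaction energy of -9.0 kcal/mol at B3LYP-D3(BJ)/def2-SVP in the gas phase, in electronic energy, between the minima at the two ends of the path.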